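A: Start with the bonds that form and break in this step, all in one drawing: `[RhH2+:1]<-1<-2(<-[OH]C)(<-[P:5](CC[P:3]1(C(C)C)C(C)C)(C(C)C)C(C)C)<-[CH2:2]=[CH:6]2CN([C@H]1c2c(cccc2)CCC1)[C@@H]1CC(c2c1cccc2)=O>>[RhH+:1]<-1([C@H:6]([CH3:2])CN([C@H]2c3c(C(C2)=O)cccc3)[C@@H]2CCCc3c2cccc3)(<-[OH]C)<-[P:5](C(C)C)(CC[P:3]1(C(C)C)C(C)C)C(C)C`.

B: C2-H1 forms, and Rh1-H1 and Rh1-C2 pass into an agostic contact.

A: And in plain terms, what kind of event is that?

B: What happens here is a hydride shift from a cationic rhodium dihydride to the end carbon of a bound alkene.

A: Then read the metal for me. What sits on it?

B: The ligands on Rh1 at the start include bis(diisopropylphosphino)ethane and methanol. The phosphorus atoms P3 and P5 share an ethane bridge and form a five-membered ring with Rh1, and each carries two isopropyl groups. Besides H1, a second hydride stays on Rh1 from start to end, and C2 and C6 hold the metal side-on.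

A: C2 is the end carbon of the alkene, and C6 carries a methylene group leading to a tertiary amine. That nitrogen bears an indanone ring and a tetrahydronaphthalene ring, each joined through a stereocentre next to its benzene ring. In the end drawing C6 sits on Rh1 as an alkyl carbon, and C2 has become a methyl group.

B: Now the numbers. A neural network potential named OrbMol v2 provided the coordinates and energies.

A: Does the alkene have to turn before H1 can reach C2?

B: The alkene starts lined up with the bond from Rh1 to H1, so no turn is in the barrier.

A: What does the drawing leave open about H1 at the end?

B: The drawing omits it, but at the end H1 and C2 are still held by Rh1, an agostic contact. C2-H1 is 1.21 Å in the product form.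

A: How do the bonds around the metal run across the three points?

B: Rh1-H1 is 1.57 Å in the reactant form, 1.60 Å in the transition structure and 1.78 Å in the product form. Rh1-C2 runs from 2.23 Å through 2.22 Å at the transition state to 2.27 Å. Rh1-C6 moves from 2.19 Å in the transition state to 2.09 Å in the product form. Rh1-P3 passes from 2.40 Å in the reactant form to 2.36 Å in the transition state and to 2.28 Å in the product form. At the saddle point Rh1-P5 is 2.32 Å; it is 2.28 Å in the reactant form and 2.37 Å in the product form.

A: And inside the alkene?

B: C6-C2 is 1.38 Å in the reactant form, 1.42 Å at the saddle point and 1.49 Å in the product form.

A: How long is C2-H1 at the transition state?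

B: The saddle-point length of C2-H1 is left out, as the method fixes it less well.

A: What is the total charge of the complex?

B: The complex is a singly charged cation, taken without a counterion.

A: Which level stands behind the energies?

B: OrbMol v2 aims to copy ωB97M-V/def2-TZVPD; a small network trained at that level on similar steps corrected the electronic energies.

A: And the reference point?

B: The measure is gas-phase electronic energy, from the starting form.

A: And the climb?

B: The path crosses a saddle point 2.3 kcal/mol above the start. The barrier is that of a single starting conformer.

A: Where does it end?

B: The end lies 2.4 kcal/mol below the start. The same profile gives 4.7 kcal/mol for the reverse step.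

A: What limits these figures?

B: In one direction, forward or back, the barrier is near the error of the method. Electronic energies include no zero-point energy, and a hydrogen moves in this step. One arrangement of the ligands was computed. The earlier and later steps of the cycle were left out.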